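The forecaster could see the two structures, the bonds that change and what was asked; it could see no energy, length or charge of the calculation. The step as drawn is `CO[B:5](OC)[CH2:9]/[CH:2]=[CH:7]/c1ccccc1Cl>>CO[B:5](OC)[C@H:7](c1ccccc1Cl)[CH:2]=[CH2:9]`. The step drawn here, read from left to right, is a 1,3-borotropic shift of an allylboron compound. In the reactant, B5 carries two methoxy groups and is bonded to C9, a methylene carbon. C9 is bonded to C2, and C2 is joined by a double bond to C7, which bears a chlorophenyl ring with its chlorine ortho to the point of attachment. In the product, B5 stands on C7, which now bears boron, the ring and one hydrogen. B5-C7 forms and B5-C9 breaks. C2-C7 drops to a single bond and C9-C2 rises to a double bond. In the reactant the double bond is attached directly to the ring; in the product C7 stands between the ring and the double bond. The methoxy groups and the ring keep their connections, and the boron moves from one end of the three-carbon unit to the other.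

The forecaster pictured B5 bridging C9 and C7 at the transition state with C2 at the apex. It reasoned that the empty p orbital of boron would accept density from the alkene while the breaking bond would donate into the allyl framework. The forecaster reasoned that conjugation of the alkene with the chlorophenyl ring would stabilise the reactant and that this conjugation would be gone in the product. The forecaster concluded that the step should be uphill. Such a step should have a late transition state, with the forming B5-C7 bond shorter than the breaking B5-C9 bond. Boron should stand at a similar distance from each end of the allyl unit, and the forecaster inferred that the late character would keep the breaking bond the longer of the two. The forecaster thought that the two methoxy groups would donate lone-pair density into the empty p orbital and blunt the electrophilicity of boron. It reasoned that this blunting would raise the barrier, and it expected the lost aryl conjugation to add further cost. The cyclic arrangement at the transition state was thought to add a cost of its own.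

From here on, the level is M06-2X/def2-TZVP//B3LYP-D3(BJ)/def2-SVP in the gas phase and the energies are given in free energy (low modes after Grimme, 1 M), unless something else is named; a barrier is counted from the minimum at the reactant end of the path. The path runs in one stage. The calculation locates a saddle point between reactant and product with a single imaginary frequency of 488i cm-1. The step is assigned a reaction energy in free energy (low modes after Grimme, 1 M) between the minima at the two ends of the path at M06-2X/def2-TZVP//B3LYP-D3(BJ)/def2-SVP in the gas phase that comes to 3.1 kcal/mol. Crossing the saddle point from `COB(C/C=C/c1ccccc1Cl)OC` costs a barrier in free energy (low modes after Grimme, 1 M) above the minimum at the reactant end of the path at M06-2X/def2-TZVP//B3LYP-D3(BJ)/def2-SVP in the gas phase that comes to 39.4 kcal/mol. The blind forecast of 35.0 kcal/mol for the barrier in free energy (low modes after Grimme, 1 M) above the minimum at the reactant end of the path at M06-2X/def2-TZVP//B3LYP-D3(BJ)/def2-SVP in the gas phase was 4.4 kcal/mol too low.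

The geometry comes next, beginning with the bond that has to break. From B5-C9 measuring 1.59 Å at the reactant end of the path, the structure at the saddle point reaches B5-C9 measuring 1.93 Å at the transition state. The forecast of 2.15 Å for B5-C9 was 0.22 Å too long. The new bond is read from the other side of the path. The product has B5-C7 measuring 1.60 Å at the product end of the path, and the saddle point has B5-C7 measuring 1.90 Å at the transition state. The forecast of 2.05 Å for B5-C7 was 0.15 Å too long, which counts as a hit.

Lengths give one view of the saddle point, and the electron distribution gives another. Charges are IAO charges and bond orders are Wiberg bond orders in the IAO basis, at B3LYP-D3(BJ)/def2-SVP. Boron pairs B5 with a charge of 0.50 e at the reactant end of the path with B5 with a charge of 0.51 e at the transition state. The methylene end shows C9 with a charge of -0.41 e at the reactant end of the path beside C9 with a charge of -0.33 e at the transition state. The ring-bearing end shows C7 with a charge of -0.17 e at the reactant end of the path beside C7 with a charge of -0.24 e at the transition state. The optimised structure has B5-C7 with a bond order of 0.45 and B5-C9 with a bond order of 0.44. Within the allyl unit it has C9-C2 with a bond order of 1.35 and C2-C7 with a bond order of 1.20. B5-C7 has made 49% of its change in bond order, and B5-C9 has made 53% of its change in bond order. Of the stretching of the two forming and breaking bonds in the imaginary mode, B5-C7 makes up 50%. On average the two forming and breaking bonds stand at 51% of their change in bond order at the transition state. The blind forecast that the transition state would be late does not hold: this is a central transition state.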